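`C/[C:4](C1OCCO1)=[S+:5]\[O-:6].FC(F)(F)[C:1]#[CH:3]>>C[C@@:4]1(C2OCCO2)[S:5][O:6][CH:3]=[C:1]1C(F)(F)F`

`C/[C:4](C1OCCO1)=[S+:5]\[O-:6].OC[C:1]#[CH:3]>>C[C@:4]1(C2OCCO2)[S:5][O:6][CH:3]=[C:1]1CO`

Read from left to right, both reactions drawn here are of one class: each is a 1,3-dipolar cycloaddition of a sulfine (a thiocarbonyl oxide) to an alkyne.

The single change is the group on C1 of the alkyne: a trifluoromethyl group in the trifluoromethyl member, a hydroxymethyl group in the hydroxymethyl member. Everything else in the two drawings is shared, so I only need to write the sulfine down once. Its three reacting atoms run C4, S5, O6 in a row. C4-S5 is drawn as a double bond, with a formal plus on S5 and a formal minus on O6. C4 also carries a methyl group and a dioxolane ring, attached through the ring carbon between the two ring oxygens.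

The partner is a terminal alkyne. C3 carries hydrogen, and C1 carries the varied group: a carbon with three fluorines in one member, a methylene with a hydroxyl in the other.

Both members form the same two bonds, C4-C1 and O6-C3, and no drawn bond breaks. C4-S5 drops to a single bond, and C1-C3 goes from triple as drawn to double as drawn. Note for later: the varied group sits directly on C1, one end of the new bond C4-C1.

Each product is a five-membered ring of C4, S5, O6, C3 and C1, with sulfur and oxygen as ring neighbours. C4 now bears four different substituents: methyl, the dioxolane ring, S5 and C1.

A barrier means, for both members, the height above the separated molecules; every barrier below is computed at B3LYP-D3(BJ)/def2-SVP in the gas phase; at 1.0 kcal/mol or less a gap counts as too close to call; both kinds of energy rest on the geometries computed at B3LYP-D3(BJ)/def2-SVP, and the harmonic frequencies are computed there too; a free energy here means 298.15 K and an ideal gas at 1 atm for every molecule; from two separated molecules a barrier in free energy also counts the free motion that is lost when the two move as one at the saddle point, which the electronic energy leaves out.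

The barriers in electronic energy are 8.7 kcal/mol for the trifluoromethyl member and 11.5 kcal/mol for the hydroxymethyl member; the trifluoromethyl member's is the lower by 2.8 kcal/mol.

In free energy, the trifluoromethyl member has a barrier of 22.8 kcal/mol and the hydroxymethyl member one of 26.9 kcal/mol: the trifluoromethyl member has the lower barrier, by 4.1 kcal/mol.

With the change of the kind of energy the trifluoromethyl member's barrier moves by +14.1 kcal/mol and the hydroxymethyl member's by +15.4 kcal/mol; the gap, the hydroxymethyl member's barrier less the trifluoromethyl member's, goes from +2.8 kcal/mol to +4.1 kcal/mol: a move of 1.3 kcal/mol.

For the 562 pairs counted in this class, which 457 reactions make up, a barrier's move has a median size of 13.5 kcal/mol, a gap's move one of 0.4 kcal/mol, and eight of ten gaps move by no more than 0.7 kcal/mol; among the 276 pairs with a called gap in electronic energy the order is the same in free energy for 221, the other way round for none and too close to call for 55; this pair is one of those counted.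

If a further pair of this class is in question, take the gap in electronic energy as the estimate of the gap in free energy, usually to within 0.7 kcal/mol; a single barrier is another matter: its median move, 13.5 kcal/mol, is at least twice the gap's, 0.4 kcal/mol; the 0.7 kcal/mol comes from the spread of the gaps' moves and says nothing of the error of the harmonic treatment.

With 1.3 kcal/mol, the move of this pair's gap lies beyond the allowance of 0.7 kcal/mol; and the order stands: the lower barrier is the trifluoromethyl member's in electronic energy and in free energy.

How often such an estimate holds was counted on some computed cases of the class; for further cases it may hold less often.

The def2-SVP basis is too small for the bonds of oxidised sulfur. Outside that comparison, on the same geometries, the more reliable ωB97M-V/def2-TZVP gives electronic barriers of 19.8 kcal/mol for the trifluoromethyl member and 23.9 kcal/mol for the hydroxymethyl member.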